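Bonds to make and break, read off the drawing: `C[C:4](/[CH:3]=[N:8]/c1cccc([N+](=O)[O-])c1)=[N+:9]=[N-:6]>>C[c:4]1[cH:3][n:8](-c2cccc([N+](=O)[O-])c2)[n:6][n:9]1`. The step drawn here, read from left to right, is a ring closure of an alpha-diazoimine to a 1,2,3-triazole. The one bond to make is N8-N6, between the imine nitrogen and the terminal nitrogen of the diazo group; no pair of bonded atoms in the reactant comes apart. The reactant is an open chain. C4 carries a methyl group, the diazo group and C3, and C3 carries one hydrogen and is double-bonded to N8. N8 carries a phenyl ring with a nitro group on the carbon meta to the one bound to N8. The diazo group runs from C4 through N9 to N6, with a formal plus charge on N9 and a formal minus charge on N6. Joining N8 to N6 closes a five-membered ring of C4, C3, N8, N6 and N9. In the product, written with localised bonds, N8-C3 and C4-N9 drop to single bonds and C3-C4 rises to a double bond. N8 then has three single bonds, to C3, to N6 and to the phenyl ring. N9 and N6 carry no formal charge in the product. One level serves throughout, B3LYP-D3(BJ)/def2-SVP, and the energies are electronic; the geometries are those optimised in the gas phase, and a solvent model enters by single-point energies on them; each barrier stands above the minimum at the reactant end of the path. In the gas phase this step's barrier is 7.0 kcal/mol; in a conductor-like polarizable continuum model of acetonitrile it is 7.9 kcal/mol, a shift of +0.9 kcal/mol with the change of medium. Taking the 39 counted steps of the class together, the shift of the barrier has +0.8 kcal/mol as its median and +0.7 kcal/mol to +1.0 kcal/mol as the span of eight in ten; this step belongs to those counted and lies within that span. With a further step of the class in view, the barrier in the conductor-like model of acetonitrile is estimated as the one in the gas phase plus 0.8 kcal/mol; the margin that goes with the estimate is 0.2 kcal/mol (so far does the span reach from its median); the margin is as wide as the shift scatters in the class and says nothing of a model's accuracy. Carried out on this step, the rule gives 7.0 kcal/mol plus 0.8 kcal/mol, that is 7.8 kcal/mol, and the calculation in the conductor-like model of acetonitrile has 7.9 kcal/mol, and that leaves 0.1 kcal/mol, inside the margin; with nothing added the gap would be 0.9 kcal/mol.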